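The forecaster pictured a six-electron cycloreversion on first sight of the structures. The reactant `O=[C:8]1[O:2][CH2:9][CH:4]=[CH:5][C@@H:3]1c1ccoc1` is a six-membered lactone bearing a furyl group. The products are carbon dioxide, `O=[C:8]=[O:2]`, and the furyl diene `[CH2:9]=[CH:4]/[CH:5]=[CH:3]\c1ccoc1`. The furyl group stands on C3, the carbonyl carbon C8 is bonded to C3 and to the ring oxygen O2, and the ring double bond joins C4 and C5. In this step C3-C8 breaks and C9-O2 breaks. C3-C5 rises to a double bond, C4-C9 rises to a double bond, O2-C8 rises to a double bond, and C5-C4 drops to a single bond.

The forecaster reasoned that the two sigma bonds would stretch in a single event, though to unequal extents. It argued that the two ends of the ring were unlike. The furyl group on C3 should delocalize the allylic character developing at that carbon. The forecaster concluded that C3-C8 should be the more advanced bond, stretched beyond C9-O2. It judged C9-O2 to be a simple ester bond with only a methylene at C9, and it thought that this bond would lag. The forecaster expected an unequal pair of distances on that reasoning.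

The barrier was approached through the same features, and the forecaster argued that the saddle would have to pay for two strong sigma bonds. It assumed that the gain from forming the conjugated diene would be only partly felt there. It thought that the furyl group would lower the cost somewhat by stabilizing the partial radical or allylic character at C3. The forecaster pictured both bonds as stretched but still far from separated. The new double bonds should be only partly formed, and the forecaster concluded that the transition state would be central.

The calculation takes up these questions one at a time, and the ring bond from C3 to the carbonyl carbon comes up for inspection here. The path begins with a C3-C8 distance of 1.53 Å at the reactant end of the path, and the saddle point has a C3-C8 distance of 1.83 Å at the transition state. On this distance, the forecast of 2.25 Å for C3-C8 came out 0.42 Å too long. The carbon-oxygen bond of the ring starts from a C9-O2 distance of 1.43 Å at the reactant end of the path and arrives at a C9-O2 distance of 2.12 Å at the transition state. The forecast of 2.00 Å for C9-O2 came out 0.12 Å too short, which counts as a hit.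

Distances alone leave open how far each bond has changed, and that question calls for a measure of its own: the bond orders are of Wiberg's kind, in the IAO basis and the charges are IAO charges, at B3LYP-D3(BJ)/def2-SVP. For the two breaking bonds, the optimised structure has C3-C8 with a bond order of 0.56 at the transition state and C9-O2 with a bond order of 0.31. The bonds heading for double-bond order appear as C3-C5 with a bond order of 1.27, C4-C9 with a bond order of 1.46 and O2-C8 with a bond order of 1.54. The ring double bond of the lactone stands as C5-C4 with a bond order of 1.45. Expressed as progress, C3-C8 has made 40% of its change in bond order, while C9-O2 has made 67% of its change in bond order. The forecast that C3-C8 would be the more advanced bond, stretched beyond C9-O2, does not hold. On average the two breaking bonds stand at 54% of their change in bond order. The blind forecast that the transition state would be central holds: the saddle point is central.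

The course of the path can now be described. The path runs in one stage, and along the path C3-C8 lags behind C9-O2. The motion across the saddle point comes with a single imaginary frequency of 602i cm-1. Of the stretching of the two breaking bonds in the imaginary mode, C3-C8 makes up 66%.

The ring oxygen carries a charge of -0.32 e on O2 at the reactant end of the path and then a charge of -0.41 e on O2 at the transition state. The methylene carbon C9 has a charge of -0.05 e on C9 at the reactant end of the path and then a charge of -0.09 e on C9 at the transition state.

The energies complete the account. The level is PBE0-D3(BJ)/def2-TZVP//B3LYP-D3(BJ)/def2-SVP in the gas phase and the energies are given in free energy (low modes after Grimme, 1 M), unless something else is named; a barrier is counted from the minimum at the reactant end of the path. For the overall change from lactone to carbon dioxide and diene, the calculation gives a reaction energy in free energy (low modes after Grimme, 1 M) between the minima at the two ends of the path at PBE0-D3(BJ)/def2-TZVP//B3LYP-D3(BJ)/def2-SVP in the gas phase that comes to -6.4 kcal/mol. The continuum models come next. Going from the gas phase to the SMD (solvation model based on density) continuum model of acetonitrile at B3LYP-D3(BJ)/def2-SVP, in electronic energy, moves the barrier, counted from the reactant at its lowest located minimum, by 0.2 kcal/mol, which counts as about the same. Going from the gas phase to the SMD (solvation model based on density) continuum model of toluene at B3LYP-D3(BJ)/def2-SVP, in electronic energy, moves the barrier, counted from the reactant at its lowest located minimum, by 0.1 kcal/mol, which counts as about the same.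

There remains the height of the saddle point above the lactone, taken across the functionals and basis sets in the calculation. The barrier in free energy (low modes after Grimme, 1 M) above the minimum at the reactant end of the path in the gas phase, always with the saddle point and the minima on both sides as optimised at B3LYP-D3(BJ)/def2-SVP, comes to 37.6 kcal/mol at B3LYP-D3(BJ)/def2-SVP, 36.2 kcal/mol at B3LYP-D3(BJ)/6-31G(d), 42.8 kcal/mol at PBE0-D3(BJ)/def2-SVP, 45.5 kcal/mol at ωB97X-D/def2-SVP and 40.8 kcal/mol at PBE0-D3(BJ)/def2-TZVP. The blind forecast of 38.0 kcal/mol for the barrier in free energy (low modes after Grimme, 1 M) above the minimum at the reactant end of the path at PBE0-D3(BJ)/def2-TZVP//B3LYP-D3(BJ)/def2-SVP in the gas phase came out 2.8 kcal/mol too low.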